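`C=C/C=C/[c:7]1o[cH:2][cH:1][cH:8]1.O=C1C=CC(=O)[CH:6]=[C:9]1Br`

Start from the ring of six atoms in which the bonds change, C7, C8, C1, C2, C6 and C9, in the step `C=C/C=C/[c:7]1o[cH:2][cH:1][cH:8]1.O=C1C=CC(=O)[CH:6]=[C:9]1Br>>C=C/C=C/[C@:7]12O[C@H:2]([CH:1]=[CH:8]1)[C@@H:6]1C(=O)C=CC(=O)[C@:9]21Br`. Partner A is `C=C/C=C/[c:7]1[cH:8][cH:1][cH:2]o1`, which bears C1, C2, C7 and C8, and partner B is `O=C1C=CC(=O)[C:9](Br)=[CH:6]1`, which bears C6 and C9. The step drawn here, read from left to right, is a Diels-Alder reaction.

What can the drawing alone establish? Two bonds have to form, C7-C9 and C2-C6. C8-C1 rises to a double bond, while C7-C8, C1-C2 and C9-C6 each drop to a single bond. The four reacting carbons are not alike. C7 stands next to the ring oxygen of partner A and carries the open chain of four carbons, and C2, on the other side of that oxygen, carries hydrogen. In partner B, C9 carries bromine and C6 carries hydrogen, and each of them is joined to a carbonyl carbon. The drawing cannot say whether the two new bonds grow at one pace, or whether anything lies between the two sides.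

The bond orders are of Wiberg's kind, in the IAO basis and the charges are IAO charges, at B3LYP-D3(BJ)/def2-SVP. Is there an intermediate to look for? The path has a single stage. What, then, does the saddle point look like? The optimised structure has 2.26 Å for C7-C9 and 1.68 Å for C2-C6 at the transition state. This transition state is endo: the rest of the ring that holds C9 and C6 points towards C8 and C1. Do those two distances mean unequal progress? C7-C9 has made 38% of its change in bond order, while C2-C6 has made 84% of its change in bond order. Along the path C7-C9 lags behind C2-C6. Where on the path does this structure stand? The two forming bonds have made 61% of their change in bond order on average at the transition state, and this is a late transition state.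

Does charge move between the partners on the way there? At the saddle point, partner A has given up 0.30 e of charge at the transition state, and partner B has taken up 0.30 e of charge at the transition state.

Only now comes the question of height, and how much the answer depends on the method. What follows is free energy (low modes after Grimme, 1 atm) at ωB97X-D/def2-TZVP on geometries from B3LYP-D3(BJ)/def2-SVP in the gas phase, with each barrier counted from the separated molecules, wherever nothing else is named. In the calculation, one set of structures, the saddle point and the minima on both sides as optimised at B3LYP-D3(BJ)/def2-SVP, gives a barrier in free energy (low modes after Grimme, 1 atm) above the separated molecules in the gas phase of 28.1 kcal/mol at B3LYP-D3(BJ)/def2-SVP, 26.8 kcal/mol at B3LYP-D3(BJ)/6-31G(d), 23.1 kcal/mol at PBE0-D3(BJ)/def2-SVP, 29.2 kcal/mol at ωB97M-V/def2-TZVP and 33.0 kcal/mol at ωB97X-D/def2-TZVP. Where does the step end? The two sides are separated by a 15.0 kcal/mol reaction energy in free energy (low modes after Grimme, 1 atm) between the separate, relaxed molecules of the two sides at ωB97X-D/def2-TZVP//B3LYP-D3(BJ)/def2-SVP in the gas phase.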